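`CC(=O)c1ccc([C:2](=O)[O:6]/[CH:7]=[CH:4]\[C:9](C)=[O:1])cc1>>CC(=O)c1ccc([C:2](=O)[O:1]/[C:9](C)=[CH:4]\[CH:7]=[O:6])cc1`

`CC(=O)OC[C:2](=O)[O:6]/[CH:7]=[CH:4]\[C:9](C)=[O:1]>>CC(=O)OC[C:2](=O)[O:1]/[C:9](C)=[CH:4]\[CH:7]=[O:6]`

Each of the two reactions drawn here, read from left to right, is a 1,5-shift of an acyl group between the two oxygens of an enol ester of a 1,3-dicarbonyl compound.

The single change between the two structures is the group on C2. In the 4-acetylphenyl member that group is a benzene ring with an acetyl group at the position para to C2; in the acetoxymethyl member it is a methylene carbon carrying an acetate through its ether oxygen. C2 is the acyl carbon, an atom that gains one bond and loses one, and the varied group is bonded straight to it; none of the group's own bonds is drawn as changing. Everything else is shared. Each molecule is an enol ester: O6 links C2 to the vinyl carbon C7, C7 is double-bonded to C4, and C4 carries the ketone carbon C9, which holds a methyl group and the carbonyl oxygen O1. In both reactions O1-C2 forms and O6-C2 breaks, so the acyl group passes from one oxygen to the other. The chain between the two oxygens rearranges with it: C9-C4 rises to a double bond, C4-C7 drops to a single bond, C7-O6 rises to a double bond and O1-C9 drops to a single bond. Each product is again an enol ester, now with O1 as the ester oxygen on C9, which keeps its methyl group, and with C7 as an aldehyde carbon bearing O6.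

All barriers here are electronic energies from one level, B3LYP-D3(BJ)/def2-SVP; no structure is optimised anew in the solvent model: the geometries are the gas-phase ones; for either member a barrier is the height above the reactant at its lowest located minimum; no lower barrier is named where the two lie within 1.0 kcal/mol. The barriers in the gas phase are 18.9 kcal/mol for the 4-acetylphenyl member and 17.5 kcal/mol for the acetoxymethyl member: the two lie 1.4 kcal/mol apart, and the acetoxymethyl member has the lower barrier. In a conductor-like polarizable continuum model of toluene, the 4-acetylphenyl member has a barrier of 18.6 kcal/mol and the acetoxymethyl member one of 17.4 kcal/mol: the two lie 1.2 kcal/mol apart, and the acetoxymethyl member has the lower barrier. The barriers move by -0.3 kcal/mol for the 4-acetylphenyl member and by -0.1 kcal/mol for the acetoxymethyl member between the gas phase and the conductor-like model of toluene; with its sign, as the acetoxymethyl member's barrier less the 4-acetylphenyl member's, the gap reads -1.4 kcal/mol and then -1.2 kcal/mol: a move of 0.2 kcal/mol. For the 311 pairs counted in this class, which 235 reactions make up, barriers move by 0.3 kcal/mol in the median, gaps by 0.2 kcal/mol, each taken without its sign; in eight of ten pairs the gap moves by 0.5 kcal/mol at most; where the gap is called in the gas phase, in 175 pairs, the order holds in the conductor-like model of toluene in 158, turns in none and is too close to call in 17; the count takes in this pair too. Should a further pair of this class come up, what the gap is in the gas phase serves as the estimate in the conductor-like model of toluene, and eight of ten stay within 0.5 kcal/mol of that; against a gap's 0.2 kcal/mol, a barrier's own median move is 0.3 kcal/mol: more, but not twice as much; these numbers are on the change of medium alone, not on how true the continuum model is. This pair's gap moves by 0.2 kcal/mol, within the allowance of 0.5 kcal/mol; the acetoxymethyl member has the lower barrier in the gas phase and in the conductor-like model of toluene alike: the order holds.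

How often such an estimate holds was counted on some computed cases of the class; for further cases it may hold less often.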